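The forecaster thought at once of the branched carbon on seeing the structures. I write them out: `CC(C)[C@@H:3]([CH:9]=[CH2:6])[S:7][C:4]#[N:8]>>CC(C)/[CH:3]=[CH:9]\[CH2:6][N:8]=[C:4]=[S:7]`. The step drawn here, read from left to right, is a [3,3]-sigmatropic rearrangement of an allylic cyanate or thiocyanate to an isocyanate or isothiocyanate.

Atoms first. C3 carries the isopropyl group, one hydrogen, S7 and C9. C9 is double-bonded to the end carbon C6. S7 is bonded to C4, and C4 is triple-bonded to N8. That is the left side. On the right side N8 is bonded to C6, and C4 stands between N8 and S7 as the middle of a cumulated unit. Now the changes. N8-C6 forms. S7-C3 breaks. C9-C6 drops to a single bond. C3-C9 rises to a double bond. C4-S7 rises to a double bond. N8-C4 is drawn triple on the left and double on the right. The atoms C3, C9, C6, N8, C4 and S7 make a ring of six at the transition state. That is all the drawing gives me.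

Now the forecaster's line. The forecaster reasoned that a bond to a secondary carbon should loosen more readily than a bond to a primary one. It reasoned that the alkyl branch at C3 would stabilize partial positive character there. The forecaster judged that the cumulated product would be favored. It concluded that the step would run downhill. It expected the transition state to sit early, before the midpoint. It pictured S7-C3 as well stretched but still present. The forecaster pictured N8-C6 as still long. It argued that the secondary centre should lower the barrier. It guessed one length for each of these two bonds and one value for the barrier.

Now the calculation. I start with the breaking bond. The path opens with S7-C3 at 1.89 Å at the reactant end of the path. Then comes S7-C3 at 2.68 Å at the transition state. The forecast of 2.45 Å for S7-C3 is 0.23 Å shorter than the calculated value.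

Next I take the forming bond. It ends as N8-C6 at 1.44 Å at the product end of the path. Back along the path I find N8-C6 at 2.18 Å at the transition state. The forecast of 2.15 Å for N8-C6 is 0.03 Å shorter than the calculated value and counts as a hit.

Which motion crosses the saddle point? The mode has a single imaginary frequency of 249i cm-1. Of the stretching of the two forming and breaking bonds in the imaginary mode, N8-C6 makes up 74%. Of the stretching of the two forming and breaking bonds in the imaginary mode, S7-C3 makes up 26%.

How far has each bond come? By bond order is meant the Wiberg bond order in the IAO basis, by charge the IAO charge, at B3LYP-D3(BJ)/def2-SVP. The two reacting bonds stand at an N8-C6 bond order of 0.28 at the transition state and an S7-C3 bond order of 0.28. The three-carbon chain shows a C3-C9 bond order of 1.49 and a C9-C6 bond order of 1.46. The other side of the ring shows a C4-S7 bond order of 1.51 and an N8-C4 bond order of 2.42. N8-C6 has covered 29% of the way to its product bond order, while S7-C3 has covered 69% of the way to its product bond order. On average the two forming and breaking bonds stand at 49% of their change in bond order. The blind forecast that the transition state would be early does not hold: the transition state is central.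

The sequence comes next. At the transition state, S7-C3 is further along than N8-C6. Along the path N8-C6 lags behind S7-C3. Along the path the bonds change in one stage.

Last question: how high? The setting, unless another is named: free energy (low modes after Grimme, 1 atm), ωB97M-V/def2-TZVP//B3LYP-D3(BJ)/def2-SVP, the gas phase, with a barrier measured from the reactant at its lowest located minimum. End to end, the step has a reaction energy of -2.2 kcal/mol between the reactant and the product, each at its lowest located minimum, in free energy (low modes after Grimme, 1 atm) at ωB97M-V/def2-TZVP//B3LYP-D3(BJ)/def2-SVP in the gas phase. I turn to the climb now. The calculation gives a barrier of 27.2 kcal/mol above the reactant at its lowest located minimum, in free energy (low modes after Grimme, 1 atm) at ωB97M-V/def2-TZVP//B3LYP-D3(BJ)/def2-SVP in the gas phase. The blind forecast of 26.0 kcal/mol for the barrier in free energy (low modes after Grimme, 1 atm) above the reactant at its lowest located minimum at ωB97M-V/def2-TZVP//B3LYP-D3(BJ)/def2-SVP in the gas phase lies 1.2 kcal/mol under the calculated value and counts as a hit.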